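`CO[C:9]1=[C:8](Cl)[CH2:3][O:5][C:7](=O)[CH2:2]1`

Start with the ring as drawn: six members, one of them an oxygen, plus a carbonyl group. C9 carries the methoxy group, and C8, its double-bond partner, carries the chlorine. C3 is a methylene on the ring oxygen O5, and C2 is a methylene on the carbonyl carbon C7. The step as drawn: `CO[C:9]1=[C:8](Cl)[CH2:3][O:5][C:7](=O)[CH2:2]1>>CO[C:9]([C:8](Cl)=[CH2:3])=[CH2:2].O=[C:7]=[O:5]`.

As drawn, from left to right, this step is a retro-hetero-Diels-Alder loss of carbon dioxide from a 3,6-dihydro-2-pyranone to a diene.

Reading the bonds off the two sides: C2-C7 breaks, C3-O5 breaks, C2-C9 rises to a double bond, C8-C3 rises to a double bond, C9-C8 drops to a single bond and O5-C7 rises to a double bond.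

The forecaster reasoned that both breaking bonds would have to stretch before the new double bonds developed. The forecaster expected the methoxy group and the chlorine to trim the barrier somewhat, short of anything dramatic. The forecaster reasoned that the very stable carbon dioxide and the new conjugated diene should make the step moderately downhill in electronic energy.

Convention for these notes: what follows is electronic energy at ωB97M-V/def2-TZVP on geometries from B3LYP-D3(BJ)/def2-SVP in the gas phase wherever nothing else is named, with each barrier counted from the reactant at its lowest located minimum.

So, how high is the climb? The calculation gives a 35.8 kcal/mol barrier in electronic energy above the reactant at its lowest located minimum at ωB97M-V/def2-TZVP//B3LYP-D3(BJ)/def2-SVP in the gas phase. The blind forecast of 37.0 kcal/mol for the barrier in electronic energy above the reactant at its lowest located minimum at ωB97M-V/def2-TZVP//B3LYP-D3(BJ)/def2-SVP in the gas phase was 1.2 kcal/mol too high, which counts as a hit.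

Next question: where does the count start? This path has a second starting point, which gives a 35.6 kcal/mol barrier in electronic energy above the minimum at the reactant end of the path at ωB97M-V/def2-TZVP//B3LYP-D3(BJ)/def2-SVP in the gas phase.

Now keep the geometries and change the level. On the geometries optimised at B3LYP-D3(BJ)/def2-SVP, the saddle point's and those of the minima on both sides, the barrier in electronic energy above the reactant at its lowest located minimum in the gas phase comes to 32.5 kcal/mol at B3LYP-D3(BJ)/def2-SVP, 31.4 kcal/mol at B3LYP/6-31G(d), 37.3 kcal/mol at PBE0-D3(BJ)/def2-SVP, 38.9 kcal/mol at ωB97X-D/def2-SVP and 35.8 kcal/mol at ωB97M-V/def2-TZVP. Shift by shift, set against B3LYP-D3(BJ)/def2-SVP, B3LYP/6-31G(d)//B3LYP-D3(BJ)/def2-SVP lowers the barrier, counted from the reactant at its lowest located minimum, by 1.1 kcal/mol, both in electronic energy in the gas phase. Then, set against B3LYP-D3(BJ)/def2-SVP, PBE0-D3(BJ)/def2-SVP//B3LYP-D3(BJ)/def2-SVP raises the barrier, counted from the reactant at its lowest located minimum, by 4.7 kcal/mol, both in electronic energy in the gas phase. For the third functional, set against B3LYP-D3(BJ)/def2-SVP, ωB97X-D/def2-SVP//B3LYP-D3(BJ)/def2-SVP raises the barrier, counted from the reactant at its lowest located minimum, by 6.3 kcal/mol, both in electronic energy in the gas phase.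

Last note: where the step leads. The path ends with a reaction energy in electronic energy between the minima at the two ends of the path at ωB97M-V/def2-TZVP//B3LYP-D3(BJ)/def2-SVP in the gas phase that comes to -4.5 kcal/mol. The geometry's own level has a reaction energy in electronic energy between the minima at the two ends of the path at B3LYP-D3(BJ)/def2-SVP in the gas phase that comes to -4.6 kcal/mol. The separated molecules give a reaction energy in electronic energy between the separate, relaxed molecules of the two sides at ωB97M-V/def2-TZVP//B3LYP-D3(BJ)/def2-SVP in the gas phase that comes to -3.0 kcal/mol. The blind forecast of -12.0 kcal/mol for the reaction energy in electronic energy between the separate, relaxed molecules of the two sides at ωB97M-V/def2-TZVP//B3LYP-D3(BJ)/def2-SVP in the gas phase was 9.0 kcal/mol too low.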